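`CN(C)C(=O)[C@@H]1C[C@@H:7]2[CH:8]=[CH:9][C@H:1]1[C:2](=O)[O:6]2`

Start with the bonds C1-C2 and C7-O6, the two that have to break, and read them off the reaction as drawn: `CN(C)C(=O)[C@@H]1C[C@@H:7]2[CH:8]=[CH:9][C@H:1]1[C:2](=O)[O:6]2>>O=[C:2]=[O:6].CN(C)C(=O)[C@@H]1C[CH:7]=[CH:8][CH:9]=[CH:1]1`. The step drawn here, read from left to right, is a retro-Diels-Alder loss of carbon dioxide from the bicyclic adduct of a 2-pyrone and an alkene. What are you looking at on the left? The reactant `CN(C)C(=O)[C@@H]1C[C@@H:7]2[CH:8]=[CH:9][C@H:1]1[C:2](=O)[O:6]2` is a bicyclic lactone with C1 and C7 as its bridgeheads, each bearing one hydrogen. Three bridges of two atoms join them. One is C8 and C9, linked by the double bond. One is C2 and O6, where C2 also carries the carbonyl oxygen. The third is a methylene on C7 and a methine on C1, and that methine bears the dimethylamide group. What has to be made? No new bond joins separate atoms here. What leaves? C2 departs with its two oxygens as `O=[C:2]=[O:6]`, and O6-C2 rises to a double bond. The six-membered carbon ring stays behind as `CN(C)C(=O)[C@H]1[CH:1]=[CH:9][CH:8]=[CH:7]C1`: C1-C9 and C8-C7 each rise to a double bond and C9-C8 drops to a single bond, so C7 and C1 now stand at the two ends of a conjugated diene.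

Geometries from B3LYP-D3(BJ)/def2-SVP; on them electronic energies in the gas phase, barriers from the reactant at its lowest located minimum. Between M06-2X/def2-TZVP and ωB97M-V/def2-TZVP this step's barrier moves by -0.6 kcal/mol: from 37.6 kcal/mol to 37.0 kcal/mol. The class's own record, 244 steps computed alike: a median move of -0.5 kcal/mol, eight of ten from -0.7 kcal/mol to -0.2 kcal/mol: this step lies inside that span. For a next step computed alike expect the barrier at ωB97M-V/def2-TZVP within 0.3 kcal/mol of its barrier at M06-2X/def2-TZVP plus the class's median: the sum lay that near in eight of ten or more of the steps counted. With nothing added this step's barriers at M06-2X/def2-TZVP and at ωB97M-V/def2-TZVP lie 0.6 kcal/mol apart; the sum with the median, 37.1 kcal/mol, is 0.1 kcal/mol off, within the allowance. This step belongs to the 244 steps counted.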